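`C[CH:2]=[N+:3]=[N-:7].C[C:6](C)=[N:9]CC#N`

Notes to self on one step. Five atoms make the ring in which the bonds change: C2, N3 and N7 from one molecule, C6 and N9 from the other. The reaction as drawn: `C[CH:2]=[N+:3]=[N-:7].C[C:6](C)=[N:9]CC#N>>C[C@@H:2]1[N:3]=[N:7][N:9](CC#N)[C:6]1(C)C`. The step drawn here, read from left to right, is a 1,3-dipolar cycloaddition of a diazo compound to an imine.

Reading the left side: C2 carries a methyl group and one hydrogen and is double-bonded to N3, which bears the formal plus charge. N3 is double-bonded to N7, the terminal nitrogen, which bears the formal minus charge. In the other molecule C6 carries two methyl groups and is double-bonded to N9, and N9 carries a methylene group with the cyano group on it. Neither molecule has a ring.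

On the right side there is a ring of five atoms, running C2, N3, N7, N9, C6 and back to C2. C2 still has its methyl group and its hydrogen, C6 its two methyl groups, and N9 its methylene group with the cyano group. The formal charges are gone.

Two bonds form: C2-C6 and N7-N9. C2-N3 drops to a single bond, and C6-N9 drops to a single bond. N3-N7 is drawn double on both sides.

Conventions for these notes: energies are given in electronic energy at B3LYP-D3(BJ)/def2-SVP in the gas phase, unless something else is named, and a barrier is counted from the complex of the two partners. Likewise, the bond orders are of Wiberg's kind, in the IAO basis and the charges are IAO charges.

How far apart are C2 and C6, and N7 and N9, at the reactant side of the path? In the calculation, 1% into the stretch of the path in which the bonds change, the electronic energy at B3LYP-D3(BJ)/def2-SVP in the gas phase stands at 7.3 kcal/mol above the complex of the two partners; C2-C6 is 2.64 Å long (bond order 0.07), N7-N9 is 2.60 Å long (0.04).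

Where does the transition state lie? The calculation finds that the transition state lies at 41% of the stretch of the path in which the bonds change.

How high is it? The climb to the transition state comes out as a barrier of 19.1 kcal/mol in electronic energy above the complex of the two partners at B3LYP-D3(BJ)/def2-SVP in the gas phase. Next to it stands a barrier of 21.1 kcal/mol in electronic energy above the complex of the two partners at ωB97M-V/def2-TZVP//B3LYP-D3(BJ)/def2-SVP in the gas phase.

How much of the change in bond order of C2-C6 and N7-N9 has been made at the transition state? In the computed structure, the two forming bonds have made 37% of their change in bond order at the transition state, on average: by that measure (under 40% early, over 60% late) it is early; where it lies on the way, in per cent of the stretch, is another measure. Along the path the bonds change in one stage.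

Then back to C2-C6 and N7-N9. On the computed path, 97% into the stretch of the path in which the bonds change, the electronic energy at B3LYP-D3(BJ)/def2-SVP in the gas phase stands at 11.2 kcal/mol below the complex of the two partners; C2-C6 is 1.57 Å long (bond order 0.94), N7-N9 is 1.49 Å long (0.99). Note that the point at 97% of that stretch is not the path's end: its energy stands 8.1 kcal/mol above the minimum at the product end of the path. The step comes with a reaction energy in electronic energy between the minima at the two ends of the path at B3LYP-D3(BJ)/def2-SVP in the gas phase that comes to -19.3 kcal/mol.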